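Groups at the reacting atoms, as drawn in `COC[CH2:9][CH2:6][O:3][C:1](SC)=[S:4]>>COC[CH:9]=[CH2:6].CS[C:1](=[O:3])[SH:4]`: C6 is a methylene carrying O3, its neighbour C9 is a methylene carrying H9 and a methoxymethyl group, and O3 links C6 to C1. C1 has a double bond to S4 and a single bond to a methylthio group.

The step drawn here, read from left to right, is a Chugaev elimination.

Left side, one molecule: an open chain running from the methoxy oxygen through three methylene carbons to O3, then on to the thiocarbonyl carbon C1. Right side, two molecules. One is a three-carbon alkene, with C6 as its methylene end and C9 as its inner alkene carbon, bearing the methoxymethyl group. The other is a small molecule centred on C1: O3 is double-bonded to it, S4 is a thiol sulfur holding the former H9, and the methylthio group completes the carbon. New on the product side is H9-S4, as H9 passes from C9 to S4. Gone are H9-C9 and C6-O3. C9-C6 rises to a double bond, O3-C1 rises to a double bond, and C1-S4 drops to a single bond. At the transition state, H9, S4, C1, O3, C6 and C9 form a ring of six atoms.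

Electronic energies in the gas phase are used throughout; each reaction energy is taken between the separate, relaxed molecules of the two sides; both levels are run on one set of geometries, from B3LYP-D3(BJ)/def2-SVP.

This step's reaction energy reads 16.7 kcal/mol at M06-2X/def2-TZVP and 15.0 kcal/mol at ωB97M-V/def2-TZVP; the shift is -1.7 kcal/mol.

Among the 148 steps counted for this class, the shift has its median at -0.8 kcal/mol; -1.5 kcal/mol to -0.3 kcal/mol holds eight of ten; this step is among those counted and lies under that span.

With a further step of this class in hand, take 0.8 kcal/mol off its reaction energy at M06-2X/def2-TZVP to estimate the one at ωB97M-V/def2-TZVP; the margin is 0.7 kcal/mol (how far the span above reaches from its median); the margin tells how well the one level can stand in for the other in this class, not how accurate either is.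

On this step: 16.7 kcal/mol less 0.8 kcal/mol gives 15.9 kcal/mol, where ωB97M-V/def2-TZVP gives 15.0 kcal/mol, 0.9 kcal/mol away, outside the margin.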